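Take the two partners as drawn: `C[C:4]#[N+:3][CH2-:7].C[C:6](CC#N)=[CH2:8]>>C[C:4]1=[N:3][CH2:7][C@@:6](C)(CC#N)[CH2:8]1`. In the nitrile ylide, C4 carries a methyl group and sits in a triple bond to N3, which bears the formal plus charge. N3 also holds C7, a methylene end with the formal minus charge. C4 and C7 are the two ends of this three-atom unit. In the alkene, C6 carries a methyl group and a methylene arm that ends in the cyano group, while C8 is a plain methylene end with only hydrogens on it. The cyano group stands one carbon away from C6 and has no bond drawn as changing.

As drawn, from left to right, this step is a 1,3-dipolar cycloaddition of a nitrile ylide to an alkene.

Reading the drawing across, C4-C8 forms, C7-C6 forms, C4-N3 drops to a double bond, and C8-C6 drops to a single bond. The product as drawn holds a five-membered ring with a nitrogen in it. It also holds a carbon with four carbon neighbours: that carbon is C6, with its methyl group and its cyano arm still attached. What I want from the calculation is where the transition state sits, how high the climb is, and how the pair of new bonds behaves along the way.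

Some ground rules for the numbers: energies are given in electronic energy at B3LYP-D3(BJ)/def2-SVP in the gas phase and a barrier is counted from the complex of the two partners, unless something else is named. For the bonds, by bond order is meant the Wiberg bond order in the IAO basis, by charge the IAO charge.

Start with the atoms that have to meet, C4 with C8 and C7 with C6: 2% into the stretch of the path in which the bonds change, the electronic energy at B3LYP-D3(BJ)/def2-SVP in the gas phase stands at 4.7 kcal/mol above the complex of the two partners; C4-C8 is 2.73 Å long (bond order 0.06), C7-C6 is 3.05 Å long (0.05).

Where on the path does the transition state lie? The transition state is reached at 40% of the stretch of the path in which the bonds change.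

How high is that point? The calculation puts the step at a barrier of 8.9 kcal/mol above the complex of the two partners, in electronic energy at B3LYP-D3(BJ)/def2-SVP in the gas phase. Right beside it stands a barrier of 10.3 kcal/mol above the complex of the two partners, in electronic energy at ωB97M-V/def2-TZVP//B3LYP-D3(BJ)/def2-SVP in the gas phase.

Do C4-C8 and C7-C6 change one after the other, or side by side? Along the path C4-C8 and C7-C6 change together.

How do those two bonds stand against each other at the transition state? At the transition state, C4-C8 and C7-C6 are about equally far along.

Taking each new bond by itself, C4-C8 has made half of its change by 57% of the stretch of the path in which the bonds change, and C7-C6 has made half of its change by 59% of that stretch.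

Look again at C4-C8 and C7-C6: 98% into the stretch of the path in which the bonds change, the electronic energy at B3LYP-D3(BJ)/def2-SVP in the gas phase stands at 48.3 kcal/mol below the complex of the two partners; C4-C8 is 1.69 Å long (bond order 0.94), C7-C6 is 1.76 Å long (0.89).

At 98% of that stretch the path is not yet at its end: the energy there lies 16.7 kcal/mol above the minimum at the product end of the path. The step comes with a reaction energy of -65.0 kcal/mol between the minima at the two ends of the path, in electronic energy at B3LYP-D3(BJ)/def2-SVP in the gas phase. On the same geometries the more reliable ωB97M-V/def2-TZVP gives this step a reaction energy of -73.6 kcal/mol.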